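Question: in the step `CC(C)[C@]1(C)C[C@@H:6]2[CH:7]=[N:3][C@H:4]1[N:2]=[N:5]2>>CC(C)[C@]1(C)C[CH:6]=[CH:7][N:3]=[CH:4]1.[N:5]#[N:2]`, which bonds change and how high is the barrier?

C4 bears one hydrogen and the bridge nitrogen N2, and next to it stands a quaternary ring carbon with a methyl group and an isopropyl group. C6 bears one hydrogen and the bridge nitrogen N5, and next to it stands a methylene group, which links C6 to the quaternary carbon. C7 bears one hydrogen and is double-bonded to N3, and N3 bears no hydrogen and is bonded to C4. These connections make the reactant a bicycle: C4 and C6 are the bridgeheads, and three bridges of two atoms each join them. One bridge is N2 and N5, linked by a double bond; one is C7 and N3, linked by a double bond; one is the methylene carbon and the quaternary carbon. Any two bridges with the bridgeheads form a six-membered ring, so the drawing holds three such rings.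

The right side of the reaction removes the nitrogen bridge whole. N5 and N2 leave as dinitrogen, `[N:5]#[N:2]`, so C6-N5 breaks and N2-C4 breaks. The other two bridges stay, as the six-membered ring of `CC(C)[C@@]1(C)[CH:4]=[N:3][CH:7]=[CH:6]C1`, made up of C6, C7, N3, C4, the quaternary carbon and the methylene carbon. The valences of that ring now have to be settled. C6 and C4 each lose a bond to nitrogen and regain the fourth valence in a double bond: C6-C7 rises to a double bond and C4-N3 rises to a double bond. N3-C7 drops to a single bond, which leaves N3 with three bonds. N5-N2 rises to a triple bond. Three electron pairs are redistributed, and no atom carries a formal charge on either side. C6 and C4 are stereocentres in the reactant and double-bonded carbons in the product; the quaternary carbon is the one stereocentre that remains.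

Each number in a solvent rests on single points at the gas-phase geometries, in electronic energy at B3LYP-D3(BJ)/def2-SVP, and is set against the gas phase; the barrier is counted from the minimum at the reactant end of the path; up to 0.5 kcal/mol counts as about the same. The calculation finds a barrier of 8.0 kcal/mol in the gas phase. With the conductor-like model, acetonitrile raises the barrier by 1.8 kcal/mol; toluene raises it by 1.0 kcal/mol. With SMD, acetonitrile raises the barrier by 2.4 kcal/mol; toluene raises it by 1.2 kcal/mol. The two continuum models part most for acetonitrile: SMD gives a barrier 0.6 kcal/mol higher than the conductor-like model. Charges are IAO charges. The labelled atoms are the bridgehead carbons C6 and C4, the bridge atoms C7 and N3, and the bridge nitrogens N2 and N5: C6-N5 and N2-C4 break, C6-C7 and C4-N3 rise to double bonds, N5-N2 rises to a triple bond, and N3-C7 drops to a single bond. The labelled atoms bear about as much charge, whatever its sign, at the transition state as at the reactant end of the path: within 0.10 e. Of every 100 of the 8,461 steps computed alike whose labelled atoms bear about as much charge, signs aside, at the transition state, within 0.10 e, acetonitrile in the conductor-like model lowers the barrier in 54, leaves it about the same in 33 and raises it in 13: this step is one of the 13 with the higher barrier; in SMD acetonitrile raises this step's barrier.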